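In `c1csc([CH:9]=[CH2:3])c1.Fc1cc(F)cc([C:6](=[O:7])[O:1][OH:4])c1>>c1csc([C@H:9]2[CH2:3][O:4]2)c1.Fc1cc(F)cc([C:6]([OH:7])=[O:1])c1` three bonds form, C3-O4, C9-O4 and H4-O7, and two break, O4-H4 and O4-O1. The step drawn here, read from left to right, is an epoxidation of an alkene by a peracid (the Prilezhaev reaction). The left side holds two molecules. One is a vinyl group on a five-membered sulfur ring, with its double bond between C3 and C9. The other is a peroxy acid on a benzene ring with two fluorine atoms, and it carries the chain O1, O4, H4 on C6, with the carbonyl oxygen O7 on the same carbon. The right side holds a three-membered ring of C3, C9 and O4 on the sulfur ring, and a carboxylic acid in which the former H4 stands on O7 and O1 is the carbonyl oxygen. O4 passes from O1 to C3 and C9, and H4 passes from O4 to O7. C3-C9 drops to a single bond, C6-O7 drops to a single bond, and O1-C6 rises to a double bond.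

The saddle point of this step and the minima on both sides were optimised at B3LYP-D3(BJ)/def2-SVP, and each other level of theory named below is a single point on those geometries. How high does the saddle point stand above the separated molecules? How far does that number differ from level to level? And what reaction energy belongs to each level?

The level is B3LYP-D3(BJ)/def2-SVP in the gas phase and the energies are given in electronic energy, unless something else is named; a barrier is counted from the separated molecules. The shifts come before the barriers. In the calculation, going from B3LYP-D3(BJ)/def2-SVP to B3LYP-D3(BJ)/def2-TZVP//B3LYP-D3(BJ)/def2-SVP, in electronic energy in the gas phase, moves the barrier, counted from the separated molecules, by 0.6 kcal/mol, which counts as about the same. Next comes a level with another functional and another basis set, and going from B3LYP-D3(BJ)/def2-SVP to M06-2X/6-311+G(d,p)//B3LYP-D3(BJ)/def2-SVP, in electronic energy in the gas phase, raises the barrier, counted from the separated molecules, by 12.8 kcal/mol. The remaining level shares that basis set, and going from B3LYP-D3(BJ)/def2-SVP to ωB97X-D/6-311+G(d,p)//B3LYP-D3(BJ)/def2-SVP, in electronic energy in the gas phase, raises the barrier, counted from the separated molecules, by 8.6 kcal/mol.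

Now the barriers themselves, in the same order of levels. The barrier in electronic energy above the separated molecules in the gas phase, always with the saddle point and the minima on both sides as optimised at B3LYP-D3(BJ)/def2-SVP, comes to 9.5 kcal/mol at B3LYP-D3(BJ)/def2-SVP, 10.1 kcal/mol at B3LYP-D3(BJ)/def2-TZVP, 22.3 kcal/mol at M06-2X/6-311+G(d,p) and 18.1 kcal/mol at ωB97X-D/6-311+G(d,p).

Now the reaction energies, in that order again. The step has a reaction energy of -45.0 kcal/mol between the separate, relaxed molecules of the two sides, in electronic energy at B3LYP-D3(BJ)/def2-SVP in the gas phase. Single points on the same minima then give a reaction energy of -42.6 kcal/mol between the separate, relaxed molecules of the two sides, in electronic energy at B3LYP-D3(BJ)/def2-TZVP//B3LYP-D3(BJ)/def2-SVP in the gas phase. Next stands a reaction energy of -52.7 kcal/mol between the separate, relaxed molecules of the two sides, in electronic energy at M06-2X/6-311+G(d,p)//B3LYP-D3(BJ)/def2-SVP in the gas phase. The series closes with a reaction energy of -50.2 kcal/mol between the separate, relaxed molecules of the two sides, in electronic energy at ωB97X-D/6-311+G(d,p)//B3LYP-D3(BJ)/def2-SVP in the gas phase.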